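`C[N+:2]([B-:4](F)(F)[CH2:5][C:1](c1cccc(C#N)c1)=[CH2:6])=[CH2:3]>>C[N:2]([B:4](F)F)[CH2:3][CH2:6][C:1](c1cccc(C#N)c1)=[CH2:5]`

`COC[C:1](=[CH2:6])[CH2:5][B-:4](F)(F)[N+:2](C)=[CH2:3]>>COC[C:1]([CH2:6][CH2:3][N:2](C)[B:4](F)F)=[CH2:5]`

Read from left to right, both reactions drawn here are of one class: each is a transfer of the allyl group from boron to the imine carbon within the adduct of an allylborane with an imine, over a ring of six, giving an aminoborane.

One group on C1 is the single change between the two structures: the 3-cyanophenyl member has a benzene ring on C1, with a cyano group at the meta position of that ring, and the methoxymethyl member has a methylene carbon on C1 that bears a methoxy group. The rest of the drawing is the same in both. Each reactant has a boron atom, B4, with two fluorines. B4 is bonded to N2, the nitrogen of an imine, which bears a methyl group and is double-bonded to the methylene carbon C3. Formally, N2 is positive and B4 is negative. B4 also holds the allyl group through its methylene carbon C5, which is bonded to C1, and C1 is double-bonded to the terminal methylene carbon C6.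

In both reactions, the new bond C6-C3 forms and the bond C5-B4 breaks. C1-C5 rises to a double bond, C6-C1 drops to a single bond, and N2-C3 drops to a single bond. The changed group sits on C1, which is an end of neither the forming bond nor the breaking bond and is directly bonded to C5 and to C6. Each product is a neutral aminoborane: N2 bears the methyl group, B4 with its two fluorines, and C3. A two-carbon chain, C3 and C6, links N2 to C1, which keeps its group and now ends in the methylene carbon C5.

Both levels use one set of geometries, optimised at B3LYP-D3(BJ)/def2-SVP; two barriers that lie 1.0 kcal/mol or less apart count as too close to call; electronic energy and the gas phase apply to every barrier here; either member's barrier starts from the reactant at its lowest located minimum.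

At B3LYP-D3(BJ)/def2-SVP one finds a barrier of 4.7 kcal/mol for the 3-cyanophenyl member and of 3.9 kcal/mol for the methoxymethyl member; with 0.8 kcal/mol between the two, the barriers are too close to call.

For the 3-cyanophenyl member the barrier at ωB97M-V/def2-TZVP is 8.9 kcal/mol, for the methoxymethyl member it is 7.3 kcal/mol: the two lie 1.6 kcal/mol apart, and the methoxymethyl member has the lower barrier.

Set against B3LYP-D3(BJ)/def2-SVP, ωB97M-V/def2-TZVP moves the 3-cyanophenyl member's barrier by +4.2 kcal/mol and the methoxymethyl member's by +3.4 kcal/mol; the methoxymethyl member's barrier less the 3-cyanophenyl member's makes a gap of -0.8 kcal/mol before the change and of -1.6 kcal/mol after, a move of 0.8 kcal/mol.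

Over 213 counted pairs, made of 158 reactions of this class, by size, the median move is 3.8 kcal/mol for a barrier and 0.5 kcal/mol for a gap, and eight gaps of ten move by 0.9 kcal/mol or less; of the 136 pairs with a called gap at B3LYP-D3(BJ)/def2-SVP the order is the same at ωB97M-V/def2-TZVP for 130, the other way round for none and too close to call for 6; this pair is one of those counted.

As for a further pair of this class, take the gap at B3LYP-D3(BJ)/def2-SVP as the estimate of the gap at ωB97M-V/def2-TZVP, usually to within 0.9 kcal/mol; a single barrier is another matter: its median move, 3.8 kcal/mol, is at least twice the gap's, 0.5 kcal/mol; these numbers leave aside how near either level comes to the truth.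

With 0.8 kcal/mol, the move of this pair's gap lies within the allowance of 0.9 kcal/mol; the order of the two is too close to call at B3LYP-D3(BJ)/def2-SVP and called at ωB97M-V/def2-TZVP, with the methoxymethyl member the lower.

How often such an estimate holds was counted on some computed cases of the class; for further cases it may hold less often.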